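Take the reaction as drawn and read what sits on its reacting atoms: `COC(=O)C[N+:1](=[CH2:8])[O-:4].O=C(C(F)(F)F)[CH:2]=[CH2:6]>>COC(=O)C[N:1]1[CH2:8][CH2:6][C@@H:2](C(=O)C(F)(F)F)[O:4]1`. The step drawn here, read from left to right, is a 1,3-dipolar cycloaddition of a nitrone to an alkene. What do you find on the nitrone `[CH2:8]=[N+:1]([O-:4])CC(=O)OC`? Its nitrogen N1 carries a formal positive charge and has three neighbours: O4, which carries the formal negative charge; C8, a methylene end joined to N1 by a double bond; and a methylene linker that leads on to a methyl ester group. And on the alkene `[CH2:6]=[CH:2]C(=O)C(F)(F)F`? Its double bond joins C2 and C6. C6 is a terminal methylene with two hydrogens. C2 bears one hydrogen and a carbonyl group, and the carbonyl carbon carries a trifluoromethyl group. Which atoms meet? Read the labels across the arrow. C8 of the nitrone bonds to C6 of the alkene: C8-C6 forms. O4 of the nitrone bonds to C2 of the alkene: O4-C2 forms. In the same step, C8-N1 drops to a single bond and C6-C2 drops to a single bond. What is new in the product `COC(=O)C[N:1]1[CH2:8][CH2:6][C@@H:2](C(=O)C(F)(F)F)[O:4]1`? It has a five-membered ring of N1, C8, C6, C2 and O4, and both formal charges are gone. N1 bears the ester chain outside the ring, and C2, a stereocentre as drawn, bears the trifluoromethyl ketone group. What shape does the saddle point take? In the calculation, the transition state is exo, with the ketone carbonyl group s-cis to the reacting C6-C2 double bond. On geometries from B3LYP-D3(BJ)/def2-SVP throughout: electronic energies in the gas phase, with barriers from the complex of the two partners. The two molecules first bind to a complex that lies 12.4 kcal/mol below them at B3LYP-D3(BJ)/def2-SVP; the saddle point lies above that complex and 3.0 kcal/mol below the separated molecules: hence the barriers here count from the complex. The depth of the complex is no sharp number here: in a double-zeta basis close partners borrow each other's basis functions, and that lowers both the complex and the transition state by a few kcal/mol against the separated molecules. Between B3LYP-D3(BJ)/def2-SVP and B3LYP-D3(BJ)/def2-TZVP this step's barrier moves by +0.6 kcal/mol: from 9.4 kcal/mol to 10.0 kcal/mol. Among the 386 steps of its class computed alike the median move is +2.5 kcal/mol; between +1.7 kcal/mol and +3.1 kcal/mol lie eight of ten: this step lies under the lower end of that span. A next step of this class computed alike: its barrier at B3LYP-D3(BJ)/def2-SVP plus the class's median, give or take 0.8 kcal/mol, is what to expect at B3LYP-D3(BJ)/def2-TZVP: it held in eight of ten or more of these steps. For this step the sum is 11.9 kcal/mol and the barrier at B3LYP-D3(BJ)/def2-TZVP 10.0 kcal/mol: 1.9 kcal/mol apart, outside the allowance; without the median added the miss is 0.6 kcal/mol; this step is itself among the 386 steps counted.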